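`CC[c:6]1o[cH:7][cH:8][cH:2]1.N#C/[CH:4]=[CH:1]/Cl`

Let us put both reactions on the board. In each, a furan ring meets the same alkene, `N#C/[CH:4]=[CH:1]/Cl`, with the cyano group on C4 and the chlorine on C1. The ring carries one group on C6: an ethyl group in `CC[c:6]1[cH:2][cH:8][cH:7]o1`, a bromine in `Br[c:6]1[cH:2][cH:8][cH:7]o1`. Nothing else differs. C6 is itself a reacting atom: the new bond C6-C4 forms there. C7 stands on the other side of the ring oxygen and carries a hydrogen, and the new bond C7-C1 forms there. So the group we change sits directly on an atom that gains a bond. Both members take the exo path, and the reacting atoms form a ring of six atoms at the transition state.

What might one anticipate from these drawings? The forecaster reasoned that the furan would donate into the empty orbital of the alkene. It reasoned that an ethyl group on C6 would push density into the ring and raise the donor level of the furan. It thought that a bromine on C6 would pull density out of the ring and lower that level. The forecaster concluded that the ethyl member would have the lower barrier, and it guessed a definite gap between the two.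

Barriers are counted from the separated molecules; unless something else is named they are given in electronic energy, in the gas phase, at ωB97M-V/def2-TZVP//B3LYP-D3(BJ)/def2-SVP. The blind forecast that the ethyl member would have the lower barrier holds: the barrier in electronic energy above the separated molecules at ωB97M-V/def2-TZVP//B3LYP-D3(BJ)/def2-SVP in the gas phase for the bromo member, 21.4 kcal/mol, is higher than that for the ethyl member, 17.3 kcal/mol. As for the margin, the blind forecast of 1.5 kcal/mol for the gap by which the ethyl member would lie below the other, both barriers taken in electronic energy above the separated molecules at ωB97M-V/def2-TZVP//B3LYP-D3(BJ)/def2-SVP in the gas phase, came out 2.6 kcal/mol too small. Passing from the ethyl group to the bromine on C6, the barrier in electronic energy above the separated molecules at ωB97M-V/def2-TZVP//B3LYP-D3(BJ)/def2-SVP in the gas phase of the bromo member lies 4.1 kcal/mol above that of the ethyl member.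

Now let us go to the two transition states and take the forming bonds one at a time. The group stands on C6. The next bond to ask about is C6-C4. Here C6-C4 at the transition state of the bromo member, 2.45 Å, is shorter than that bond at the transition state of the ethyl member, 2.54 Å. We turn to the other end of the furan, to C7-C1, where C7-C1 at the transition state of the ethyl member, 1.87 Å, is shorter than that bond at the transition state of the bromo member, 1.92 Å.

Within each member we now set the two bonds against each other. By bond order is meant the Wiberg bond order in the IAO basis, at B3LYP-D3(BJ)/def2-SVP. At the transition state of the ethyl member, C7-C1 is further along than C6-C4. At the transition state of the bromo member, C6-C4 is less advanced than C7-C1.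

How far have the two forming bonds come overall? The mean share of their change in bond order that the two forming bonds have made at the transition state of the ethyl member, 43%, and that at the transition state of the bromo member, 43%, are about the same. How evenly do they move? The synchronicity at the transition state of the bromo member, 0.67, is larger than that at the transition state of the ethyl member, 0.59. Where on the path do the saddle points stand? The transition state is central in both members. And where does the step end? For the two products, the reaction energy in electronic energy between the separate, relaxed molecules of the two sides at ωB97M-V/def2-TZVP//B3LYP-D3(BJ)/def2-SVP in the gas phase for the ethyl member, -16.0 kcal/mol, and that for the bromo member, -15.2 kcal/mol, are about the same.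

How does the barrier go with the C6-C4 distance at the transition state?

In this pair the lower barrier in electronic energy above the separated molecules at ωB97M-V/def2-TZVP//B3LYP-D3(BJ)/def2-SVP in the gas phase goes with the longer C6-C4 distance at the transition state.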